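`[Pd:2]([C@H:6](C(OC)=O)[CH2:3]c1ncc(CN2CCN/C2=C(\[N+](=O)[O-])CSCC)cc1)([Cl:5])<-[C:1]1N(C=CN1c1c(cc(cc1C)C)C)c1c(cc(cc1C)C)C`

Let us begin with what stays put on both sides of this step: the ester on C6, the pyridine ring on C3, and the far tail with its nitro group and its ethyl sulfide all come through untouched. Here is the step as drawn, with the labels we use throughout: `[Pd:2]([C@H:6](C(OC)=O)[CH2:3]c1ncc(CN2CCN/C2=C(\[N+](=O)[O-])CSCC)cc1)([Cl:5])<-[C:1]1N(C=CN1c1c(cc(cc1C)C)C)c1c(cc(cc1C)C)C>>[PdH:2]<-1(<-[C:1]2N(C=CN2c2c(C)cc(C)cc2C)c2c(C)cc(C)cc2C)(<-[CH:3](c2ccc(cn2)CN2CCN/C2=C(\[N+]([O-])=O)CSCC)=[CH:6]1C(=O)OC)[Cl:5]`. The step is the loss of a beta hydrogen from a palladium alkyl to the metal. At the start Pd2 holds a dimesityl imidazolylidene carbene and chloride. A neural network potential named OrbMol v2 provided geometries and energies. At the start H3 and C3 are held by Pd2 in an agostic contact that is not drawn. In the drawing Pd2-H3 forms while C3-H3 breaks; C3 joins Pd2 as part of the bound alkene. On Pd2, C6 lies opposite C1 at the start and the former H3 opposite Cl5 at the end; forms with the ligands rearranged were left out. At the end the two groups on the bound alkene stand on one side of the double bond.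

The forecaster saw the drawing, the type of step and a note on the start, and no number. The forecaster reasoned that the start was already well along the path, with the vacant site on the metal filled by the agostic contact, the hydrogen in position and little reorganisation needed. The strong carbene donor opposite C6 was taken to weaken Pd2-C6 and leave that alkyl somewhat labile, while chloride left the metal electrophilic enough to pull on H3. The ester on C6 counted as a stabiliser of that bond, enolate-like, at some cost on the way to the alkene, and the pyridine ring on C3 counted as help, conjugating with the growing alkene and weakening C3-H3. The electron-poor, conjugated alkene looked like a good acceptor of back-donation, firmly held by the metal hydride, with the mesityl groups of modest effect and the remote tail a spectator. Trading an agostic bond for a hydride with a bound alkene seemed to the forecaster a shallow, mildly uphill step, and that profile pointed to a late saddle, with the metal-hydrogen bond almost formed and C3-H3 well stretched.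

Now we wipe the board and write down what the calculation found. How far has H3 left C3 by the saddle point? In the first minimum C3-H3 is 1.22 Å, at the saddle point 1.65 Å. The forecast of 1.50 Å for C3-H3 in the transition structure was 0.15 Å too short. And how much of the new bond to the metal is in place by then? Pd2-H3 moves from 1.55 Å in the transition state to 1.53 Å in the second minimum. The guess of 1.60 Å for Pd2-H3 in the transition state proved 0.05 Å too long. What happens to the other contacts as H3 travels? In the first minimum Pd2-C3 is 2.27 Å, at the transition state 2.23 Å. C6-C3 goes from 1.48 Å through 1.41 Å in the transition structure to 1.37 Å. At the transition state Pd2-C6 reads 2.13 Å; it is 2.04 Å in the first minimum and 2.25 Å in the second minimum. We tally the last pair of bonds at the metal. Pd2-C1 is 2.08 Å in the first minimum, 2.05 Å at the saddle point and 2.00 Å in the second minimum. Pd2-Cl5 is 2.31 Å in the first minimum, 2.37 Å at the saddle and 2.42 Å in the second minimum.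

With the bonds on the board, we turn to the energies. OrbMol v2 imitates ωB97M-V/def2-TZVPD; a small network trained at this level on similar steps corrected its electronic energies. How tall is the climb from the start? Gas-phase electronic energy is meant, measured from the starting minimum, where nothing else is named. We read off a 2.6 kcal/mol barrier in electronic energy. One starting conformer underlies the barrier. The guess for the barrier in electronic energy, 6.0 kcal/mol, lay 3.4 kcal/mol too high. And where does the step end up? The end lies 3.7 kcal/mol below the start in electronic energy. For the end minus the start in electronic energy the forecast was 3.0 kcal/mol, 6.7 kcal/mol too high. On the next line we write a free energy barrier of 2.4 kcal/mol at 298 K and one atmosphere (low modes treated after Grimme). The free energy of the step at 298 K comes to -3.8 kcal/mol. The correction enters the electronic energy only, and the thermal terms are the potential's own. We add some cautions in the margin. Zero-point energy is missing from the electronic energies, and a hydrogen moves in this step. In one direction, forward or back, the barrier is near the error of the method.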